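Let us begin with what the forecaster has on the board: the two structures, the bonds that change, the level, the medium and the question asked. It has no number from the calculation at all. Here is the step: `C/[N:2]=[CH:9]/[C:6](CC#N)=[C:7](/C)[CH3:4]>>C[NH:2]/[CH:9]=[C:6](/CC#N)[C:7](C)=[CH2:4]`. The step drawn here, read from left to right, is a [1,5] sigmatropic shift of hydrogen from a methyl group, cis to the imine carbon and facing the lone pair of nitrogen, to the nitrogen of a 1-azadiene, giving a dienamine.

We read along the chain of the reactant. C4 is a methyl carbon on C7, and H4 is one of its hydrogens. C7 is double-bonded to C6, C6 is joined by a single bond to C9, and C9 is double-bonded to N2, which carries a methyl group. C6 also carries the cyanomethyl group, and C7 has a second methyl group. In the product the former H4 sits on N2. So H4-C4 breaks and H4-N2 forms in the same step. C4-C7 rises to a double bond, C6-C9 rises to a double bond, C7-C6 drops to a single bond, and C9-N2 drops to a single bond.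

What would somebody make of this from the drawings alone? The forecaster mistook the reacting methyl group, which is allylic, for an unactivated one, and reasoned that the cost should lie in breaking a carbon-hydrogen bond of that group with little ionic help. It thought the nitrogen end would help somewhat, since the forming nitrogen-hydrogen bond would be polar. The forecaster pictured a largely symmetric shift of the hydrogen. The forecaster reasoned that trading an imine for a conjugated enamine should leave the overall energy close to even, and that the transition state should be central. It reasoned that the hydrogen should stand nearer nitrogen than carbon because the nitrogen-hydrogen bond would be intrinsically shorter.

Now we turn to the calculation, and the conventions go on the board. Barriers are counted from the minimum at the reactant end of the path; unless something else is named they are given in free energy (harmonic, 1 atm), in the gas phase, at ωB97M-V/def2-TZVP//B3LYP-D3(BJ)/def2-SVP. How high is the climb? The calculation arrives at a barrier in free energy (harmonic, 1 atm) above the minimum at the reactant end of the path at ωB97M-V/def2-TZVP//B3LYP-D3(BJ)/def2-SVP in the gas phase that comes to 26.4 kcal/mol. The blind forecast of 31.5 kcal/mol for the barrier in free energy (harmonic, 1 atm) above the minimum at the reactant end of the path at ωB97M-V/def2-TZVP//B3LYP-D3(BJ)/def2-SVP in the gas phase came out 5.1 kcal/mol too high.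

What does the saddle point look like? There we find a single imaginary frequency of 1784i cm-1. Of the stretching of the two forming and breaking bonds in the imaginary mode, H4-N2 makes up 52%, and of the stretching of the two forming and breaking bonds in the imaginary mode, H4-C4 makes up 48%.

Take the carbon side next. We start from H4-C4 at 1.10 Å at the reactant end of the path, and the saddle point has H4-C4 at 1.40 Å at the transition state. The forecast of 1.38 Å for H4-C4 came out 0.02 Å too short, which counts as a hit. On the nitrogen side the product end has H4-N2 at 1.02 Å at the product end of the path, and the saddle point has H4-N2 at 1.32 Å at the transition state. The forecast of 1.32 Å for H4-N2 came out exactly right, which counts as a hit.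

To ask how far the bonds have come, we put another convention on the board: bond orders are Wiberg bond orders in the IAO basis and charges are IAO charges, at B3LYP-D3(BJ)/def2-SVP. The migrating hydrogen shows an H4-N2 bond order of 0.44 at the transition state on one side and an H4-C4 bond order of 0.44 on the other. Along the chain we find a C4-C7 bond order of 1.33 and a C6-C9 bond order of 1.31. The other two chain bonds come in with a C7-C6 bond order of 1.41 and a C9-N2 bond order of 1.55. H4-N2 has covered 50% of the way to its product bond order, and H4-C4 has covered 54% of the way to its product bond order. On average the two forming and breaking bonds stand at 52% of their change in bond order. That brings us to the position of the saddle point on the path: the blind forecast that the transition state would be central holds: the saddle point is central.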